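The reactant `C=[CH:8][CH2:3][C:6]#[C:4][NH2:7]` joins three groups in one chain. A vinyl group, whose inner carbon is C8, is bonded to the methylene carbon C3. That carbon is bonded to C6, one carbon of a triple bond, and the other alkyne carbon, C4, bears the amino nitrogen N7. Both products are drawn with a formal negative charge on C4 and a formal positive charge on N7, joined by a double bond, and in both the C4-C6 triple bond has dropped to a single bond. The fork lies in what is attached to C6.

In channel 2, written `C=[CH:8][CH2:3][C:6]#[C:4][NH2:7]>>C=[CH:8][C:6]([C-:4]=[NH2+:7])=[CH2:3]`, C8-C6 forms and C3-C8 breaks. The vinyl group stands on C6 in the product `C=[CH:8][C:6](=[CH2:3])[C-:4]=[NH2+:7]`, and C3 is drawn there as a terminal methylene end doubly bonded to C6. In channel 1, written `C=[CH:8]C[C:6]#[C:4][NH2:7]>>C=[C:8]1C[CH:6]1[C-:4]=[NH2+:7]`, C8-C6 forms as well, now as the closing bond of a three-membered ring. C6-H8 forms and C8-H8 breaks, so the hydrogen that stood on C8 stands on C6 in the product `C=C1CC1[C-]=[NH2+]`. In each channel the reacting atoms form a ring of three atoms at the transition state.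

From the structures alone, the forecaster reasoned that the charged carbon-nitrogen end is common to both products and should therefore not tell the channels apart. It reasoned that channel 1 would have to give up a firm vinylic bond to hydrogen, bend the alkyne and build a small ring with an exocyclic methylene group in one step. Channel 2, the forecaster argued, would need only a shift of the vinyl carbon between neighbouring carbons, and its product would be an open conjugated diene. The forecaster assumed that each transition state should take after its product. The forecaster expected that channel 2 would have the lower barrier.

The geometries come before the energies. The calculation gives, for the vinyl shift, C8-C6 at 1.55 Å and C3-C8 at 1.87 Å at the transition state of channel 2. For the shares of change a definition is needed: bond orders are Wiberg bond orders in the IAO basis, at B3LYP-D3(BJ)/def2-SVP on the data set's geometries. On the forming bond, C8-C6 has made 79% of its change in bond order at the transition state of channel 2, and on the breaking bond, C3-C8 has made 50% of its change in bond order. Set side by side, C8-C6 is further along than C3-C8 at the transition state of channel 2. As to position, the transition state of channel 2 is late.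

The ring closure involves three bonds, and its saddle point shows C6-H8 at 1.29 Å and C8-C6 at 1.69 Å and C8-H8 at 1.34 Å at the transition state of channel 1. In bond-order terms C6-H8 has made 49% of its change in bond order, C8-C6 has made 58% of its change in bond order, and C8-H8 has made 56% of its change in bond order. Here the transition state of channel 1 is central.

For the energies a convention has to be fixed: what follows is electronic energy at B3LYP-D3/TZVP in the gas phase wherever nothing else is named, with each barrier counted from the reactant as the data set optimised it on its own. The energies are the RGD1 data set's own, at B3LYP-D3/TZVP; the set assigned each saddle point to its reaction with a trained classifier and reports no path followed from any of them at a DFT level; bond orders and charges are ours, at B3LYP-D3(BJ)/def2-SVP on the data set's geometries. On the two product sides, the calculation finds that the reaction energy in electronic energy at B3LYP-D3/TZVP in the gas phase (between the molecules of the two sides, each as the data set optimised it on its own) on channel 2, 9.3 kcal/mol, is lower than that on channel 1, 28.7 kcal/mol. On the barriers, the blind forecast that channel 2 would have the lower barrier holds: the barrier in electronic energy at B3LYP-D3/TZVP in the gas phase (above the reactant as the data set optimised it on its own) on channel 2, 57.8 kcal/mol, is lower than that on channel 1, 79.8 kcal/mol. The calculation finds that the barrier in electronic energy at B3LYP-D3/TZVP in the gas phase (above the reactant as the data set optimised it on its own) of channel 2 lies 22.0 kcal/mol below that of channel 1. Within the limits of what the data set contains, channel 2 is favoured over channel 1, of the channels that the data set holds from this reactant. On the size of the gap, the blind forecast of 15.0 kcal/mol for the gap by which channel 2 would lie below the other, both barriers taken in electronic energy at B3LYP-D3/TZVP in the gas phase (above the reactant as the data set optimised it on its own), came out 7.0 kcal/mol too small.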